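`CC[C:8](=[CH2:1])[CH:7]=[O:2].C1C[CH:6]=[CH:9]O1>>CC[C:8]1=[CH:7][O:2][C@H:9]2OCC[C@H:6]2[CH2:1]1`

`Cl[C:8](=[CH2:1])[CH:7]=[O:2].C1C[CH:6]=[CH:9]O1>>Cl[C:8]1=[CH:7][O:2][C@@H:9]2OCC[C@@H:6]2[CH2:1]1`

Read from left to right, both reactions drawn here are of one class: each is a hetero-Diels-Alder reaction of a heterodiene with an alkene.

Common to the ethyl member and the chloro member is the alkene, dihydrofuran: a five-membered ring of four carbons and one oxygen, with its double bond between C6 and C9 and the ring oxygen on C9. Also common is the skeleton of the heterodiene, an unsaturated aldehyde in which C7 is double-bonded to O2 and joined to C8, and C8 is double-bonded to the methylene end C1. In both members two bonds form, C1-C6 and O2-C9. C1-C8, C7-O2 and C6-C9 each drop to a single bond, and C8-C7 rises to a double bond. The one group that is changed sits on C8: an ethyl group in the ethyl member, a chlorine atom in the chloro member. C8 forms no new bond; it stands next to C1, which does. Each product is a fused bicycle: a new six-membered ring of O2, C7, C8, C1, C6 and C9 shares C6-C9 with the five-membered ring of the former dihydrofuran. C9 now carries two oxygens, O2 and the ring oxygen, and the changed group stands on a carbon of the one remaining double bond.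

For either member a barrier is the height above the separated molecules; the kind of energy and the medium stay the same throughout: electronic energy, in the gas phase; no structure is optimised anew for either level: the geometries are those of B3LYP-D3(BJ)/def2-SVP; at 1.0 kcal/mol or less a gap counts as too close to call.

The ethyl member comes to a barrier of 21.2 kcal/mol at M06-2X/def2-TZVP, the chloro member to one of 13.7 kcal/mol; the gap is 7.5 kcal/mol, and the lower barrier is the chloro member's.

The barriers at ωB97M-V/def2-TZVP are 21.2 kcal/mol for the ethyl member and 14.6 kcal/mol for the chloro member: the chloro member has the lower one, by 6.6 kcal/mol.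

Going from M06-2X/def2-TZVP to ωB97M-V/def2-TZVP, the barrier of the ethyl member moves by 0.0 kcal/mol, that of the chloro member by +0.9 kcal/mol; the gap, the chloro member's barrier less the ethyl member's, goes from -7.5 kcal/mol to -6.6 kcal/mol: a move of 0.9 kcal/mol.

With 112 pairs of 141 reactions of this class counted, the same change of level moves a barrier by 0.4 kcal/mol in the median and a pair's gap by 0.3 kcal/mol, sizes without sign; eight of ten gaps move by 0.4 kcal/mol or less; of the 69 pairs whose gap is called at M06-2X/def2-TZVP, the order is kept at ωB97M-V/def2-TZVP by 66, turned round by none and too close to call for 3; this pair is one of those counted.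

When a further pair of the class is taken up, the estimate of the gap at ωB97M-V/def2-TZVP is the gap at M06-2X/def2-TZVP, to within 0.4 kcal/mol in eight cases of ten; against a gap's 0.3 kcal/mol, a barrier's own median move is 0.4 kcal/mol: more, but not twice as much; how true either level is lies outside these numbers.

For this pair the gap's move is 0.9 kcal/mol: beyond the 0.4 kcal/mol of eight in ten; and the order stands: the lower barrier is the chloro member's at M06-2X/def2-TZVP and at ωB97M-V/def2-TZVP.

How often such an estimate holds was counted on some computed cases of the class; for further cases it may hold less often.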